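`C/C(=[C-:1]/C)[N+:7](=[O:8])[CH3:5]`

Two bonds carry this step: C5-C1 forms and C5-N7 breaks. In the reactant `C/C(=[C-:1]/C)[N+:7](=[O:8])[CH3:5]` the methyl carbon C5 is attached to N7, which bears a formal positive charge and a double bond to O8. C1 is the vinylic carbon with the formal negative charge, and one carbon atom separates it from N7. The methyl group therefore leaves nitrogen and arrives at a carbon two positions away along the chain. In the product `CC(=[C:1](C)[CH3:5])[N:7]=[O:8]` both formal charges are gone: C1 carries two methyl groups at one end of a carbon-carbon double bond, and N7 keeps only O8 and the neighbouring alkene carbon as partners. The whole change reads `C/C(=[C-:1]/C)[N+:7](=[O:8])[CH3:5]>>CC(=[C:1](C)[CH3:5])[N:7]=[O:8]`.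

The saddle point and the minima on both sides of it were optimised at B3LYP-D3(BJ)/def2-SVP in the gas phase; every other level enters as a single point on those structures. Two questions are open. How high is the climb for moving a methyl group from N7 to C1? And how far does that number depend on the level at which it is evaluated?

As a convention, energies are given in electronic energy at B3LYP-D3(BJ)/def2-SVP in the gas phase, unless something else is named, and a barrier is counted from the minimum at the reactant end of the path. For the methyl shift the optimisation level yields a 24.8 kcal/mol barrier in electronic energy above the minimum at the reactant end of the path at B3LYP-D3(BJ)/def2-SVP in the gas phase. The removal of both formal charges appears as a reaction energy of -60.7 kcal/mol in electronic energy between the minima at the two ends of the path at B3LYP-D3(BJ)/def2-SVP in the gas phase.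

The levels are now taken one after another, beginning with the one that keeps the basis set of the geometry. This single point returns a 24.5 kcal/mol barrier in electronic energy above the minimum at the reactant end of the path at B3LYP/def2-SVP//B3LYP-D3(BJ)/def2-SVP in the gas phase. Set against the optimisation level, in electronic energy in the gas phase, the change from B3LYP-D3(BJ)/def2-SVP to B3LYP/def2-SVP//B3LYP-D3(BJ)/def2-SVP moves the barrier, counted from the minimum at the reactant end of the path, by 0.3 kcal/mol, which counts as about the same.

The next two levels share another basis set. One of them puts the saddle point at a 22.2 kcal/mol barrier in electronic energy above the minimum at the reactant end of the path at M06-2X/def2-TZVP//B3LYP-D3(BJ)/def2-SVP in the gas phase, and between the two ends of the path it finds a reaction energy of -67.6 kcal/mol in electronic energy between the minima at the two ends of the path at M06-2X/def2-TZVP//B3LYP-D3(BJ)/def2-SVP in the gas phase. As for the shift, in electronic energy in the gas phase, the change from B3LYP-D3(BJ)/def2-SVP to M06-2X/def2-TZVP//B3LYP-D3(BJ)/def2-SVP lowers the barrier, counted from the minimum at the reactant end of the path, by 2.6 kcal/mol.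

The remaining level assigns the step a 20.1 kcal/mol barrier in electronic energy above the minimum at the reactant end of the path at ωB97M-V/def2-TZVP//B3LYP-D3(BJ)/def2-SVP in the gas phase, with a reaction energy of -69.9 kcal/mol in electronic energy between the minima at the two ends of the path at ωB97M-V/def2-TZVP//B3LYP-D3(BJ)/def2-SVP in the gas phase. Here, in electronic energy in the gas phase, the change from B3LYP-D3(BJ)/def2-SVP to ωB97M-V/def2-TZVP//B3LYP-D3(BJ)/def2-SVP lowers the barrier, counted from the minimum at the reactant end of the path, by 4.7 kcal/mol.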